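The reactant end of the path holds the carbodiimide `C(=NC1OCCO1)=NC1OCCO1` and the acid `O=CO`, each with every bond as drawn. The whole step, with its reacting atoms labelled, is `C1COC([N:3]=[C:2]=[N:1]C2OCCO2)O1.[O:6]=[CH:8][OH:7]>>C1COC([NH:3]/[C:2](=[N:1]/C2OCCO2)[O:6][CH:8]=[O:7])O1`.

The step drawn here, read from left to right, is an addition of a carboxylic acid to a carbodiimide over a ring of six, giving the O-acylisourea.

In the carbodiimide, C2 is the central carbon, doubly bonded to both N1 and N3. Each of these two nitrogens carries a ring of five atoms, three carbons and two oxygens, and is attached through the ring carbon that lies between the two oxygens. In the acid, C8 bears one hydrogen, a double bond to O6 and a single bond to O7, and O7 carries H7. The drawn product shows what has to change. The former H7 stands on N3 there, so O7-H7 breaks and N3-H7 forms. O6 is bonded to C2 there, so C2-O6 forms. That makes two bonds that form and one that breaks. The drawing also shifts the bonds around them: C8-O7 rises to a double bond, while O6-C8 and N3-C2 each drop to a single bond. What stays open is where on the path the energy peaks and how the changes are spaced along it.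

Unless the sentence names something else, read every energy as electronic energy at B3LYP-D3(BJ)/def2-SVP in the gas phase and every barrier as measured from the complex of the two partners. Bond orders are Wiberg bond orders in the IAO basis. Three bonds carry the story, N3-H7, C2-O6 and O7-H7, and the path is followed through them. For these three, at 25% of the stretch of the path in which the bonds change, the electronic energy at B3LYP-D3(BJ)/def2-SVP in the gas phase is 13.5 kcal/mol above the complex of the two partners, with N3-H7 at 1.48 Å (bond order 0.25), C2-O6 at 2.30 Å (0.07), O7-H7 at 1.04 Å (0.61).

Where does the transition state lie? The transition state lies at 45% of the stretch of the path in which the bonds change. For this saddle point the calculation gives a barrier of 19.5 kcal/mol above the complex of the two partners, in electronic energy at B3LYP-D3(BJ)/def2-SVP in the gas phase. Beside it stands a barrier of 21.9 kcal/mol above the complex of the two partners, in electronic energy at ωB97M-V/def2-TZVP//B3LYP-D3(BJ)/def2-SVP in the gas phase.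

How far have the three bonds come there? Early or late is judged here by the bond orders: on average the three forming and breaking bonds have come 57% of their way at the transition state (early under 40%, late over 60%), which makes it central; the place on the way, in per cent of the stretch, is a second measure. Which of the two new bonds has come further at the transition state? At the transition state, C2-O6 is less advanced than N3-H7.

Do the three bonds change together or one after the other? Along the path N3-H7 and O7-H7 change together, and along the path N3-H7 changes before C2-O6. At which places on the path do the two new bonds reach the midpoint of their change? N3-H7 reaches half of its change at 34% of the stretch of the path in which the bonds change, and C2-O6 reaches half of its change at 67% of that stretch. The path has a single stage.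

Turning to C2-O6 once more, at 50% of the stretch of the path in which the bonds change, the electronic energy at B3LYP-D3(BJ)/def2-SVP in the gas phase is 19.4 kcal/mol above the complex of the two partners, with N3-H7 at 1.08 Å (bond order 0.67), C2-O6 at 2.04 Å (0.28), O7-H7 at 1.52 Å (0.20). At 50% of that stretch the path is not yet at its end: the energy there lies 17.2 kcal/mol above the minimum at the product end of the path. The step as drawn carries a reaction energy that comes to 2.2 kcal/mol between the minima at the two ends of the path, in electronic energy at B3LYP-D3(BJ)/def2-SVP in the gas phase.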